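`C[S@:5]([CH2:9][C:7](C=O)=[CH2:8])=[O:2]`

Both reactants carry a sulfur atom, S5, bearing a methyl group, the oxygen O2 and the methylene carbon C9. C9 is joined to C7, and C7 is joined by its double bond to the terminal carbon C8. The formyl member is `[CH2:8]=[C:7](C=O)[CH2:9][S@@:5](C)=[O:2]` and the bromo member is `[CH2:8]=[C:7](Br)[CH2:9][S@:5](C)=[O:2]`. The two differ in one group, the one on C7: a formyl group in one, a bromine atom in the other.

The formyl reaction is drawn as `C[S@:5]([CH2:9][C:7](C=O)=[CH2:8])=[O:2]>>C[S:5][O:2][CH2:8][C:7](C=O)=[CH2:9]` and the bromo reaction as `C[S@@:5]([CH2:9][C:7](Br)=[CH2:8])=[O:2]>>C[S:5][O:2][CH2:8][C:7](Br)=[CH2:9]`. In both, C8-O2 forms and C9-S5 breaks. C8-C7 and S5-O2 drop to single bonds and C7-C9 rises to a double bond. The reacting atoms make a ring of five atoms at the transition state. C7 neither forms nor breaks a bond as drawn; it stands next to C8 and C9, the two carbons whose bonds to O2 and S5 change.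

What does the swap on C7 lead one to expect? The forecaster reasoned that bromine would offer little to the delocalized allyl fragment of the transition state. The forecaster argued that the formyl group would accept electron density from that fragment and would stabilise it. It concluded that the formyl member should have the lower barrier. The forecaster also expected the gap to be attenuated because the group would act on the central allyl carbon and not on a terminal one.

Barriers are counted from the reactant at its lowest located minimum; unless something else is named they are given in electronic energy, in the gas phase, at ωB97M-V/def2-TZVP//B3LYP-D3(BJ)/def2-SVP. The blind forecast that the formyl member would have the lower barrier holds: the barrier in electronic energy above the reactant at its lowest located minimum at ωB97M-V/def2-TZVP//B3LYP-D3(BJ)/def2-SVP in the gas phase for the formyl member, 24.2 kcal/mol, is lower than that for the bromo member, 26.6 kcal/mol. On the size of the gap, the blind forecast of 2.5 kcal/mol for the gap by which the formyl member would lie below the other, both barriers taken in electronic energy above the reactant at its lowest located minimum at ωB97M-V/def2-TZVP//B3LYP-D3(BJ)/def2-SVP in the gas phase, came out 0.1 kcal/mol too large, which counts as a hit. In the calculation, the barrier in electronic energy above the reactant at its lowest located minimum at ωB97M-V/def2-TZVP//B3LYP-D3(BJ)/def2-SVP in the gas phase of the bromo member lies 2.4 kcal/mol above that of the formyl member.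

Now the transition states. The group on C7 stands next to C9, where the bond to sulfur breaks. Bond orders are Wiberg bond orders in the IAO basis, at B3LYP-D3(BJ)/def2-SVP. How far has C9-S5 come? The share of its change in bond order that C9-S5 has made at the transition state of the bromo member, 56%, is larger than that at the transition state of the formyl member, 44%.

And the new bond at C8, the other neighbour of C7? The share of its change in bond order that C8-O2 has made at the transition state of the formyl member, 47%, is larger than that at the transition state of the bromo member, 38%. Within each member, at the transition state of the formyl member, C8-O2 and C9-S5 are about equally far along, and at the transition state of the bromo member, C8-O2 is less advanced than C9-S5.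

What of the pair of bonds as a whole? The mean share of their change in bond order that the two forming and breaking bonds have made at the transition state of the formyl member, 46%, and that at the transition state of the bromo member, 47%, are about the same. How evenly do they change? The synchronicity at the transition state of the bromo member, 0.82, is smaller than that at the transition state of the formyl member, 0.97. Where on the path does the saddle point lie? The transition state is central in both members.

Where does the step end? In the calculation, the reaction energy in electronic energy between the separate, relaxed molecules of the two sides at ωB97M-V/def2-TZVP//B3LYP-D3(BJ)/def2-SVP in the gas phase for the bromo member, 0.8 kcal/mol, is lower than that for the formyl member, 3.5 kcal/mol.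

Does the share of its change that C9-S5 has made go along with the barrier here?

In this pair the lower barrier in electronic energy above the reactant at its lowest located minimum at ωB97M-V/def2-TZVP//B3LYP-D3(BJ)/def2-SVP in the gas phase goes with the smaller share of its change in bond order that C9-S5 has made at the transition state.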